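Of the two new bonds in this step, which is the shorter at the transition state? The step as drawn is `c1c2c(cc(/C(=C/[C:3]#[CH:9])c3ccc(C)cc3)c1)n(c(N)n2)S(C(C)C)(=O)=O.C1CC(CCC1)[N:5]=[N+:8]=[N-:7]>>C1C(CCCC1)[n:5]1[c:3]([cH:9][n:7][n:8]1)/C=C(\c1ccc(C)cc1)c1cc2n(c(N)nc2cc1)S(=O)(=O)C(C)C`. The drawing shows a cycloaddition of an azide to a terminal alkyne that gives the 1,5-triazole.

The labels fix the atoms. In the substrate, C3 and C9 are the two carbons of the triple bond. C9 is the terminal carbon and bears one hydrogen, while C3 bears the first carbon of an alkene side chain. The far carbon of that alkene holds a methyl-substituted phenyl ring and a fused ring system that carries an amino group and an isopropylsulfonyl group. In the cyclohexyl azide, N5 bears the cyclohexyl ring, N8 is the central nitrogen with the formal positive charge, and N7 is the terminal nitrogen with the formal negative charge. Two bonds form, C9-N7 and C3-N5. The substituted alkyne carbon meets the substituted nitrogen in C3-N5, and the hydrogen-bearing carbon meets the unsubstituted terminal nitrogen in C9-N7. The product carries a five-membered triazole ring, with the alkene side chain and the cyclohexyl ring on neighbouring ring atoms. The atoms of C9-C3, N5-N8 and N8-N7 remain bonded in the product, as ring bonds. OrbMol v2 (a neural network potential) supplied the energies and coordinates. The potential approximates ωB97M-V with def2-TZVPD. A small network taught on similar steps at the potential's target DFT level corrected geometries and energies alike.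

Each new bond therefore has a different pair of neighbours: C3 and N5 carry large groups, C9 carries one hydrogen, and N7 carries nothing. What are the two distances at the saddle point? C3-N5 at the saddle, 2.23 Å, is longer than C9-N7, 2.03 Å. The finished ring shows C9-N7 of length 1.35 Å at the path's product end and C3-N5 measuring 1.36 Å at the product end.

GFN2-xTB gave the Wiberg bond orders and the charges. How much bond order has each new link gained, and what remains of the triple bond and the azide bonds? The two new links show a C9-N7 bond order of 0.35 at the saddle point and a C3-N5 bond order of 0.21. The triple bond of the substrate shows a C9-C3 bond order of 2.47. The azide chain shows an N5-N8 bond order of 1.50 and an N8-N7 bond order of 2.00.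

Which partner gives electrons to the other? The substrate has given up electron density at the saddle point, and the cyclohexyl azide has taken up electron density at the transition state.

What is the barrier, and where does the step finish in energy? Numbers mean gas-phase electronic energy, measured from the complex of the two partners. For this step the computation shows a barrier that comes to 25.4 kcal/mol. The balance of the step comes to a reaction energy of -65.5 kcal/mol from one end of the path to the other. The barrier is counted from one conformer and arrangement of the partners, and a lower one may exist.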